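On seeing `N#C/[CH:4]=[CH:5]\[CH2:2][O:9][CH:8]=[CH2:6]` and `N#C[C@@H:4]([CH2:6][CH:8]=[O:9])[CH:5]=[CH2:2]`, the forecaster thought of a single sigmatropic reorganisation passing through a ring of six reacting atoms. The drawn structures set the terms. O9-C2 breaks and C6-C4 forms, while the cyano group stands on C4, the carbon that receives the new bond. The shape asked about is the boat.

The forecaster reasoned that a boat arrangement should cost some energy beyond the chair alternative. It reasoned that the penalty would be partly eased by the cis placement of the cyano group on C4. The forecaster argued that the cyano group should not raise the barrier much, since C4 would take on partial radical and anionic character that such a group could stabilise. The barrier was guessed by starting from the value the forecaster assumed for an unsubstituted chair, to which the boat penalty would be added and a mild stabilisation allowed.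

As to geometry, the forecaster expected a roughly synchronous change in which the carbon-oxygen bond would be somewhat further stretched than the carbon-carbon bond would be closed. It thought that a boat should be slightly looser than a chair, and that both distances should be set accordingly. The forecaster concluded that the transition state would be central.

The optimised saddle point has the six reacting atoms in a boat-shaped ring and carries a single imaginary frequency of 393i cm-1. The breaking bond can be followed from its starting value: the path begins with O9-C2 at 1.41 Å at the reactant end of the path, and the saddle point shows O9-C2 at 2.03 Å at the transition state. For this distance, the forecast of 1.95 Å for O9-C2 was 0.08 Å too short, which counts as a hit. The other end of the ring is the contact between the vinyl terminus C6 and the cyano-bearing carbon C4. The calculation places C6-C4 at 2.47 Å, against C6-C4 at 1.55 Å at the product end of the path. The blind forecast of 2.28 Å for C6-C4 at the transition state was 0.19 Å too short.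

Distances alone do not say how much bonding has been exchanged, and for that a further convention is needed: charges are IAO charges and bond orders are Wiberg bond orders in the IAO basis, at B3LYP-D3(BJ)/def2-SVP. At the saddle point the analysis yields O9-C2 with a bond order of 0.35 at the transition state and C6-C4 with a bond order of 0.28. The four bonds that only change their order can be read beside these. The vinyl ether side has C8-O9 with a bond order of 1.46 and C6-C8 with a bond order of 1.48; the allyl side has C2-C5 with a bond order of 1.44 and C5-C4 with a bond order of 1.44. Expressed as progress, O9-C2 has covered 63% of the way to its product bond order, whereas C6-C4 has covered 29% of the way to its product bond order. In the bond-order analysis, on average the two forming and breaking bonds stand at 46% of their change in bond order. Regarding where the saddle point lies along the path, the blind forecast that the transition state would be central holds: this is a central transition state.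

The motion across the saddle point involves both bonds: O9-C2 makes up 54% of the stretching of the two forming and breaking bonds in the imaginary mode, and C6-C4 makes up 46% of the stretching of the two forming and breaking bonds in the imaginary mode. Followed from one end to the other, the path runs in one stage, and along the path C6-C4 lags behind O9-C2.

What remains is the energy, and here the convention has to be fixed: what follows is electronic energy at ωB97M-V/def2-TZVP on geometries from B3LYP-D3(BJ)/def2-SVP in the gas phase wherever nothing else is named, with each barrier counted from the reactant at its lowest located minimum. The overall change from ether to aldehyde is a reaction energy of -14.2 kcal/mol in electronic energy between the separate, relaxed molecules of the two sides at ωB97M-V/def2-TZVP//B3LYP-D3(BJ)/def2-SVP in the gas phase. The climb through the boat is a barrier in electronic energy above the reactant at its lowest located minimum at ωB97M-V/def2-TZVP//B3LYP-D3(BJ)/def2-SVP in the gas phase that comes to 41.1 kcal/mol. On that height, the blind forecast of 31.0 kcal/mol for the barrier in electronic energy above the reactant at its lowest located minimum at ωB97M-V/def2-TZVP//B3LYP-D3(BJ)/def2-SVP in the gas phase was 10.1 kcal/mol too low.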